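How far does the barrier of this step differ from one level of theory to the next: `C[Si](C)(C)O[C:7]1=[CH:2][C@@H:3](C)[N:5]=[N:8][CH2:9]1>>C[Si](C)(C)O[C:7](/[CH:2]=[CH:3]/C)=[CH2:9].[N:8]#[N:5]`?

Start with what the drawing asks for. Two bonds have to break, C3-N5 and C9-N8, and no new bond joins atoms that start unbonded. What has to be made is bond order between atoms that are already neighbours. N8-N5 rises to a triple bond, and the two nitrogens leave the ring as dinitrogen. C3-C2 rises to a double bond, C7-C9 rises to a double bond, and C2-C7 drops to a single bond. Count the ring of the reactant: C7, C2, C3, N5, N8 and C9, six atoms. The chain left behind runs from C9 through C7 and C2 to C3; the oxygen with its trimethylsilyl group stays on C7, and the methyl group stays on C3. The step drawn here, read from left to right, is a retro-Diels-Alder loss of dinitrogen from a 3,6-dihydropyridazine to a diene.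

The saddle point of this step and the minima on both sides were optimised at B3LYP-D3(BJ)/def2-SVP. Every other level here is a single point on those geometries. Three things are open. What does going to each other level do to the barrier? What is the barrier at each level? And how much energy lies between the two sides at each level?

One convention comes ahead of any number: unless something else is named, an energy here is an electronic energy at B3LYP-D3(BJ)/def2-SVP in the gas phase and a barrier is counted from the reactant at its lowest located minimum.

Take the shifts one level at a time, one functional after another. Computed on those geometries, with B3LYP-D3(BJ)/def2-SVP as the reference, M06-2X/def2-TZVP//B3LYP-D3(BJ)/def2-SVP gives a barrier, counted from the reactant at its lowest located minimum, that is 2.4 kcal/mol higher, in electronic energy in the gas phase. Then comes a pair that shares one functional and differs in basis set. For the first of the pair, with B3LYP-D3(BJ)/def2-SVP as the reference, PBE0-D3(BJ)/def2-SVP//B3LYP-D3(BJ)/def2-SVP gives a barrier, counted from the reactant at its lowest located minimum, that is 3.7 kcal/mol higher, in electronic energy in the gas phase. For the other basis set of that pair, with B3LYP-D3(BJ)/def2-SVP as the reference, PBE0-D3(BJ)/def2-TZVP//B3LYP-D3(BJ)/def2-SVP gives a barrier, counted from the reactant at its lowest located minimum, that is 2.2 kcal/mol higher, in electronic energy in the gas phase. Two further levels remain. For the first of them, with B3LYP-D3(BJ)/def2-SVP as the reference, ωB97M-V/def2-TZVP//B3LYP-D3(BJ)/def2-SVP gives a barrier, counted from the reactant at its lowest located minimum, that is 3.3 kcal/mol higher, in electronic energy in the gas phase. For the second, with B3LYP-D3(BJ)/def2-SVP as the reference, ωB97X-D/def2-SVP//B3LYP-D3(BJ)/def2-SVP gives a barrier, counted from the reactant at its lowest located minimum, that is 5.6 kcal/mol higher, in electronic energy in the gas phase.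

What, then, are the barriers themselves, in the same order? In the calculation, with the saddle point and the minima on both sides kept as optimised at B3LYP-D3(BJ)/def2-SVP, the barrier in electronic energy above the reactant at its lowest located minimum in the gas phase comes to 10.4 kcal/mol at B3LYP-D3(BJ)/def2-SVP, 12.8 kcal/mol at M06-2X/def2-TZVP, 14.1 kcal/mol at PBE0-D3(BJ)/def2-SVP, 12.6 kcal/mol at PBE0-D3(BJ)/def2-TZVP, 13.7 kcal/mol at ωB97M-V/def2-TZVP and 16.0 kcal/mol at ωB97X-D/def2-SVP.

Now the two ends of the path. The calculation gives the step a -33.4 kcal/mol reaction energy in electronic energy between the separate, relaxed molecules of the two sides at B3LYP-D3(BJ)/def2-SVP in the gas phase. The same two sides show a -39.2 kcal/mol reaction energy in electronic energy between the separate, relaxed molecules of the two sides at M06-2X/def2-TZVP//B3LYP-D3(BJ)/def2-SVP in the gas phase. Next comes a -25.6 kcal/mol reaction energy in electronic energy between the separate, relaxed molecules of the two sides at PBE0-D3(BJ)/def2-SVP//B3LYP-D3(BJ)/def2-SVP in the gas phase. The other basis set of that pair gives a -29.9 kcal/mol reaction energy in electronic energy between the separate, relaxed molecules of the two sides at PBE0-D3(BJ)/def2-TZVP//B3LYP-D3(BJ)/def2-SVP in the gas phase. Then comes a -37.8 kcal/mol reaction energy in electronic energy between the separate, relaxed molecules of the two sides at ωB97M-V/def2-TZVP//B3LYP-D3(BJ)/def2-SVP in the gas phase. The final level gives a -30.7 kcal/mol reaction energy in electronic energy between the separate, relaxed molecules of the two sides at ωB97X-D/def2-SVP//B3LYP-D3(BJ)/def2-SVP in the gas phase.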